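`Br[C:4]#[N+:6][O-:5].C[C:2]1=[CH:7]CCC1=O`

One group differs between the two reactions: C2 of the five-membered ring ketone carries methyl in `CC1=CCCC1=O` and methoxy in `COC1=CCCC1=O`. Everything else stays put, including the partner `[O-:5][N+:6]#[C:4]Br`, whose end atoms C4 and O5 add across the ring's double bond. Reading the methyl member off the drawing, `Br[C:4]#[N+:6][O-:5].C[C:2]1=[CH:7]CCC1=O>>C[C@@:2]12C(=O)CC[C@@H:7]1[C:4](Br)=[N:6][O:5]2`: two bonds form, C4-C7 and O5-C2, while C7-C2 drops to a single bond and C4-N6 drops from a triple to a double bond. The methoxy member is drawn the same way. Note where the group sits: directly on C2, an atom that gains a bond, with C7 right next to it.

What does swapping the group do to the barrier? Does O5-C2, the bond made at the substituted carbon, come out differently at the transition state? And C4-C7, made one atom away?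

A note on the energies: barriers are counted from the separated molecules; unless something else is named they are given in electronic energy, in the gas phase, at ωB97M-V/def2-TZVP//B3LYP-D3(BJ)/def2-SVP. In the calculation, going from the methyl member to the methoxy member lowers the barrier in electronic energy above the separated molecules at ωB97M-V/def2-TZVP//B3LYP-D3(BJ)/def2-SVP in the gas phase by 2.1 kcal/mol, from 10.9 kcal/mol to 8.8 kcal/mol. For comparison, the barrier in electronic energy above the separated molecules at B3LYP-D3(BJ)/def2-SVP in the gas phase for the methoxy member, 1.4 kcal/mol, is lower than that for the methyl member, 5.3 kcal/mol.

Now each transition state, where the reacting atoms form a ring of five atoms. By bond order is meant the Wiberg bond order in the IAO basis, by charge the IAO charge, at B3LYP-D3(BJ)/def2-SVP. The transition state is early in both members. Taking the bonds one at a time, start at the carbon that bears the group: the share of its change in bond order that O5-C2 has made at the transition state of the methyl member, 16%, is larger than that at the transition state of the methoxy member, 10%. Then the other new bond, one atom along the ring: the two members are about the same in the share of its change in bond order that C4-C7 has made and the charge on C4, all at the transition state.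

The step ends at `C[C@:2]12[O:5][N:6]=[C:4](Br)[C@H:7]1CCC2=O` for methyl and `CO[C@@:2]12[O:5][N:6]=[C:4](Br)[C@@H:7]1CCC2=O` for methoxy, each with a new ring of O5, N6, C4, C7 and C2 fused to the ketone ring. For the whole step, the reaction energy in electronic energy between the separate, relaxed molecules of the two sides at ωB97M-V/def2-TZVP//B3LYP-D3(BJ)/def2-SVP in the gas phase for the methoxy member, -54.7 kcal/mol, is lower than that for the methyl member, -52.2 kcal/mol.

Back to the transition states and the charges on the reacting atoms. At C2, which carries the group, the charge on C2 at the transition state of the methyl member, -0.01 e, is more negative than that at the transition state of the methoxy member, 0.17 e. Next door at C7, the charge on C7 at the transition state of the methoxy member, -0.16 e, is more negative than that at the transition state of the methyl member, -0.13 e. On the partner's oxygen, the charge on O5 at the transition state of the methoxy member, -0.34 e, is more negative than that at the transition state of the methyl member, -0.29 e.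

Does the charge on O5 at the transition state go along with the barrier in this pair?

In this pair the lower barrier in electronic energy above the separated molecules at ωB97M-V/def2-TZVP//B3LYP-D3(BJ)/def2-SVP in the gas phase goes with the more negative charge on O5 at the transition state.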